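Every bond survives this step, and the start and the end carry the same drawing; only a ring swings about its axis. That holds for `CCCNc1nc[c:4](-[c:8]2cnc[cH:3][c:5]2-[c:2]2[c:6](Cl)ccc[cH:7]2)s1`, molecule A, and for `C[n:17]1c(C(=O)N2CCC(C(N)=O)(N3CCCCC3)CC2)[cH:10][c:16](-[c:9]2[c:14]([Cl:12])cc(Cl)c[cH:19]2)[c:13]1-[c:15]1ccc(Cl)c[cH:11]1`, molecule B. Each shows the passage of two linked aromatic rings through one plane. You asked what separates these turns, and the answer begins with reading the atoms beside each axis. Behind both geometries and energies stands the neural network potential OrbMol v2. In both drawings a chlorinated benzene ring meets a heteroaromatic ring, and that partner ring carries a further aromatic ring directly beside the axis. The difference at the moving part lies in the partner ring: a pyridine in molecule A, a pyrrole in molecule B.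

Start with molecule A, where the pyridine nitrogen sits across the ring from C5 and the aromatic ring on C8 is a thiazole joined through C4. Next to the axis of molecule A, C6 bears a chlorine, C7 bears a hydrogen, C8 bears an aryl ring and C3 bears a hydrogen. Carry the ring through its passage and the flanks pair off. At the saddle point C8 of molecule A faces C7 and C3 faces C6. At the transition state the twist about C5-C2 of molecule A comes to 2°; it is about 70° before the turn and about 70° after the turn. On the edge where C8 of molecule A faces C7, the closest contact at the saddle point is C4···H7 at 2.09 Å. C4-C8 of molecule A turns as well on the way.

In molecule B the pyrrole nitrogen bears a methyl group, the benzene ring on C9 holds another chlorine across from C9, and the aromatic ring on C13 is a chlorophenyl ring. Around C9-C16 of molecule B, C19 bears a hydrogen, C14 bears a chlorine, C10 bears a hydrogen and C13 bears an aryl ring. The same passage follows here, atom by atom. Going through the plane brings C14 of molecule B past C10 and C19 past C13. The twist of one ring against the other of molecule B goes from about 55° before the turn to 2° in the transition structure and to about 55° after the turn. Watch both edges of the passage. Where C14 of molecule B passes C10, Cl12···H10 closes to 2.41 Å in the transition state. Where C19 of molecule B passes C13, the nearest approach is H19···C15 at 2.24 Å. A turn about C13-C15 of molecule B comes with the motion.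

Now to the energies. Gas-phase electronic energy is meant, counted from the starting minimum. On that scale the calculation returns a 16.3 kcal/mol barrier for molecule A and a 7.0 kcal/mol barrier for molecule B. Each barrier comes from one starting conformer only. Now compare the ends of the steps. The end minus the start of molecule A is 0.6 kcal/mol, too little to call one the lower. The step of molecule B ends 1.0 kcal/mol above its start, which leaves a return barrier of molecule B of 6.0 kcal/mol. A word on the numbers themselves. The potential approximates ωB97M-V in def2-TZVPD. A word on the search as well, for each path. A single way over the top was located per molecule, and more may exist. Set the barriers side by side. The barrier of molecule A is 9.3 kcal/mol higher than that of molecule B. Molecule A carries a propylamino group on its thiazole, and molecule B a piperidine amide on its pyrrole, with a further piperidine ring and a primary amide on that ring. These molecules differ in more than the groups next to the axis.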